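`Cl[C:2]#[N+:3][O-:6].O=C1C=C(F)C(=O)[CH:5]=[CH:4]1`

Student: If a paper quotes one barrier for this cycloaddition, how far does that number depend on the level at which it was evaluated?

Tutor: Let us start with the bonds. Two new bonds have to be made, C2-C5 and O6-C4, and nothing is broken outright. The whole step is `Cl[C:2]#[N+:3][O-:6].O=C1C=C(F)C(=O)[CH:5]=[CH:4]1>>O=C1C=C(F)C(=O)[C@@H:5]2[C:2](Cl)=[N:3][O:6][C@H:4]12`. One reactant is `Cl[C:2]#[N+:3][O-:6]`: a chlorine on C2, then C2, N3 and O6 in a row, with the formal positive charge on N3 and the negative one on O6. The other is `O=C1C=C(F)C(=O)[CH:5]=[CH:4]1`, a six-membered ring with two carbonyl groups, a fluorine on one of its two ring double bonds, and C5 and C4 as the carbons of the other. C2 joins C5 and O6 joins C4. The triple bond C2-N3 drops to a double bond, and the double bond C5-C4 drops to a single bond. At the saddle point the reacting atoms C2, N3, O6, C4 and C5 form a ring of five atoms. The product is `O=C1C(F)=CC(=O)[C@H]2ON=C(Cl)[C@@H]12`.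

The saddle point and the minima on both sides were optimised at B3LYP-D3(BJ)/def2-SVP in the gas phase. Every other level is a single point on those structures. What is open, then: how high is the climb to this saddle point, and what does each of the other levels do to it?

Before any energy, the convention: what follows is electronic energy at B3LYP-D3(BJ)/def2-SVP in the gas phase wherever nothing else is named, with each barrier counted from the separated molecules.

Now the shifts, taking the levels by their names. We begin with the level that keeps the basis set. There, set against B3LYP-D3(BJ)/def2-SVP, B3LYP/def2-SVP//B3LYP-D3(BJ)/def2-SVP raises the barrier, counted from the separated molecules, by 7.7 kcal/mol, both in electronic energy in the gas phase. Next comes the level with the other basis set: set against B3LYP-D3(BJ)/def2-SVP, B3LYP-D3(BJ)/def2-TZVP//B3LYP-D3(BJ)/def2-SVP raises the barrier, counted from the separated molecules, by 2.7 kcal/mol, both in electronic energy in the gas phase. The remaining level differs in both parts of its name, and here set against B3LYP-D3(BJ)/def2-SVP, M06-2X/6-311+G(d,p)//B3LYP-D3(BJ)/def2-SVP raises the barrier, counted from the separated molecules, by 4.8 kcal/mol, both in electronic energy in the gas phase.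

Which barriers stand beside these shifts? At the geometry's own level the calculation finds a barrier in electronic energy above the separated molecules at B3LYP-D3(BJ)/def2-SVP in the gas phase that comes to 1.4 kcal/mol. For the second level in our order the single points yield a barrier in electronic energy above the separated molecules at B3LYP/def2-SVP//B3LYP-D3(BJ)/def2-SVP in the gas phase that comes to 9.1 kcal/mol. The third level has a barrier in electronic energy above the separated molecules at B3LYP-D3(BJ)/def2-TZVP//B3LYP-D3(BJ)/def2-SVP in the gas phase that comes to 4.1 kcal/mol. The fourth comes out with a barrier in electronic energy above the separated molecules at M06-2X/6-311+G(d,p)//B3LYP-D3(BJ)/def2-SVP in the gas phase that comes to 6.2 kcal/mol.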